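Which bonds are new in this step, what sits at its reacting atoms, and where does the step stand in its class? The nitrile ylide `C[C:7]#[N+:3][CH2-:4]` has a methyl group on C7, and its other end, C4, is a methylene end with two hydrogens; N3 stands between these two carbons. The alkyne `C[C:1]#[C:6]c1ccc(F)cc1` has a methyl group on C1 and a para-fluorophenyl group on C6. The product side is `C[C:7]1=[N:3][CH2:4][C:6](c2ccc(F)cc2)=[C:1]1C`. The step drawn here, read from left to right, is a 1,3-dipolar cycloaddition of a nitrile ylide to an alkyne. Two bonds form: C7-C1 joins the methyl-bearing carbon of the ylide to the methyl-bearing carbon of the alkyne, and C4-C6 joins the methylene end to the aryl-bearing carbon. No bond between two atoms is lost outright. The product holds a five-membered ring of C7, N3, C4, C6 and C1, with one nitrogen and four carbons. C1-C6, a triple bond in the alkyne, is a double bond in the ring, and C7 and N3, triply bonded in the ylide, are doubly bonded there. The ylide is drawn with a formal positive charge on N3 and a formal negative charge on C4, and the product is drawn with no formal charge. Each reaction energy is taken between the separate, relaxed molecules of the two sides; only the level of the energy changes: the geometries are those of B3LYP-D3(BJ)/def2-SVP; all energies are electronic energies in the gas phase. The reaction energy of this step is -90.7 kcal/mol at B3LYP-D3(BJ)/def2-SVP, -85.5 kcal/mol at B3LYP-D3(BJ)/def2-TZVP; that is a shift of +5.2 kcal/mol. Within the class, over 296 counted steps, the shift has its median at +5.6 kcal/mol; +5.1 kcal/mol to +6.4 kcal/mol holds eight of ten; this step is among those counted and lies inside that span. As to a further step of the class, add 5.6 kcal/mol to its reaction energy at B3LYP-D3(BJ)/def2-SVP to estimate the one at B3LYP-D3(BJ)/def2-TZVP, allowing 0.8 kcal/mol (how far the span above reaches from its median); what the margin covers is the shift's spread among the counted steps, not the error of either level. Applied to this step, the rule turns -90.7 kcal/mol into -85.1 kcal/mol (plus 5.6 kcal/mol); the value computed at B3LYP-D3(BJ)/def2-TZVP is -85.5 kcal/mol; 0.4 kcal/mol apart, inside the margin. B3LYP-D3(BJ)/def2-TZVP puts this step's reaction energy too high: on the same geometries ωB97M-V/def2-TZVP gives -94.9 kcal/mol.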